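The question is how high the barrier of the step `C[C:2]1([CH3:5])N[CH:8]=[C:3](O)[NH:9]1>>C[C-:2]1N[C@@H:8]([CH3:5])[C:3](O)=[NH+:9]1` stands, and what margin a further step of its class calls for. As drawn, C2 bears two methyl groups, one of them C5, C3 bears a hydroxyl group, and C8 and N9 each bear one hydrogen. The steps of one class all share one pattern of changing bonds between the same elements; in this step a carbon-carbon bond forms, a carbon-carbon bond breaks, a carbon-nitrogen single bond becomes a double bond and a carbon-carbon double bond becomes a single bond; the members are steps that start from one molecule, taken from a public data set and computed anew. The sorting looks at the changing bonds and at which of them share an atom, at nothing beyond in the molecule; the members hold up to 9 non-hydrogen atoms. The reactant is a five-membered ring of three carbons and two nitrogens. C2 is bonded to N9 and to an unlabelled ring nitrogen that bears a hydrogen; that nitrogen is bonded to C8; C8 is joined to C3 by the ring's double bond; and C3 is bonded to N9, which completes the ring. The carbon-carbon bond that forms is C5-C8, and the carbon-carbon bond that breaks is C2-C5: the methyl carbon C5 is bonded to C2 in the reactant and to C8 in the product. C3-C8 drops to a single bond. In the drawn product the carbon-nitrogen double bond stands between C3 and N9, while the computed bond orders place the change of order on C2-N9. The product `C[C-:2]1N[C@@H:8]([CH3:5])[C:3](O)=[NH+:9]1` is new in three places: C8 bears the methyl group C5 beside its hydrogen and is a stereocentre as drawn, C2 bears a formal negative charge and one methyl group, and N9 bears a formal positive charge. The two barriers are taken from the minimum at the reactant end of the path; one level serves throughout, B3LYP-D3(BJ)/def2-SVP, for geometries and harmonic frequencies too; free energies are for an ideal gas at 1 atm, 298.15 K; in this class one molecule passes through the saddle point. To the electronic barrier are added the changes in zero-point energy and thermal enthalpy and the entropy term, which is minus the temperature times the change in entropy. -4.4 kcal/mol: that is the correction of this step, whose barrier is 80.1 kcal/mol in electronic energy and 75.7 kcal/mol in free energy. Taken alone the entropy term amounts to -1.3 kcal/mol; with one molecule, translation is kept and rotation nearly so, and what changes is vibration. In the 36 steps counted for this class the median correction is -2.3 kcal/mol, four in five from -3.8 kcal/mol to -0.8 kcal/mol; this step's correction lies under that range. To estimate a further step of this class, take 2.3 kcal/mol off its electronic barrier and expect to be within 1.5 kcal/mol, as for at least four in five counted steps. Checked on this step itself: 77.8 kcal/mol from the rule, 75.7 kcal/mol from the calculation, a distance of 2.1 kcal/mol, outside the margin.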